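In `C[C:7]#[N+:9][S-:4].C[C:6](C)=[CH:3]c1ncco1>>C[C:7]1=[N:9][S:4][C:6](C)(C)[C@@H:3]1c1ncco1`, the bonds C7-C3 and S4-C6 have to be made, and no bond has to be broken outright. As drawn, from left to right, this step is a 1,3-dipolar cycloaddition of a nitrile sulfide to an alkene. The nitrile sulfide `C[C:7]#[N+:9][S-:4]` is an open chain. C7 carries a methyl group and is joined by a triple bond to N9; N9 carries the formal positive charge and is joined by a single bond to S4, which carries the formal negative charge. The two ends of this chain, C7 and S4, are the atoms that receive the new bonds. The alkene `C[C:6](C)=[CH:3]c1ncco1` has its double bond between C3 and C6, and its two ends are substituted differently. C6 carries two methyl groups and no hydrogen. C3 carries one hydrogen and an oxazole ring, attached through the ring carbon that lies between the ring's nitrogen and oxygen. The labels pair the ends: C7 bonds to C3, the carbon with the oxazole ring, and S4 bonds to C6, the carbon with the two methyl groups. In the same step, C7-N9 drops to a double bond and C3-C6 drops to a single bond. The product `C[C:7]1=[N:9][S:4][C:6](C)(C)[C@@H:3]1c1ncco1` contains a new five-membered ring of C7, N9, S4, C6 and C3, and it has no formal charges. In this ring, C7 bears its methyl group and a double bond to N9, C6 bears its two methyl groups and S4, and C3 is a stereocentre, drawn in one configuration, that bears its hydrogen and the oxazole ring. In this class two molecules meet at the saddle point; level, geometries and harmonic frequencies: B3LYP-D3(BJ)/def2-SVP, gas phase; both barriers count from the separated molecules. Zero-point energy is what a molecule's vibrations keep at absolute zero; a barrier takes in its change from starting point to saddle point. This reaction's barrier: 6.2 kcal/mol in electronic energy, 7.3 kcal/mol with zero-point energy; the correction is +1.1 kcal/mol. Four in five of 491 counted reactions of the class show a correction from +0.7 kcal/mol to +1.3 kcal/mol, median +1.0 kcal/mol. Among these reactions a correction of +1.0 kcal/mol brought the electronic barrier to the one with zero-point energy, within a margin of 0.3 kcal/mol, in at least four cases in five. This reaction's own sum, 7.2 kcal/mol, misses the computed 7.3 kcal/mol by 0.1 kcal/mol: inside the margin.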